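I start with the ring in which the bonds change, and I read it off the reaction as drawn: `Fc1ccccc1[C:7]#[N+:2][O-:5].CC(=O)[C:6]#[CH:4]>>CC(=O)[c:6]1[c:7](-c2ccccc2F)[n:2][o:5][cH:4]1`. At the saddle point the reacting atoms form a ring of five atoms: C7, N2, O5, C4 and C6. As drawn, from left to right, this step is a 1,3-dipolar cycloaddition of a nitrile oxide to an alkyne.

Now the structures, atom by atom. C7 carries the fluorinated phenyl ring. N2 is bonded to C7 and O5, with the positive formal charge on N2 and the negative one on O5. In the alkyne, C6 carries the acetyl group and C4 carries a hydrogen. Two bonds form: C7-C6 and O5-C4. The product holds a five-membered ring, with the acetyl group on C6 and the fluorinated phenyl ring on C7.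

Next, the geometry. The saddle point and the minima on both sides were optimised at B3LYP-D3(BJ)/def2-SVP. Every other level here is a single point on those structures. I have four open questions. How high is the barrier at the level of the geometry? What does each other level give for this saddle point? What reaction energy does each level give? How far does each level stand from the geometry's own?

Unless the sentence names something else, read every energy as electronic energy at B3LYP-D3(BJ)/def2-SVP in the gas phase and every barrier as measured from the separated molecules. I begin with the geometry's own level, where the calculation has a barrier of 6.1 kcal/mol above the separated molecules, in electronic energy at B3LYP-D3(BJ)/def2-SVP in the gas phase. Now the single points, one at a time. The first has a barrier of 11.5 kcal/mol above the separated molecules, in electronic energy at M06-2X/6-311+G(d,p)//B3LYP-D3(BJ)/def2-SVP in the gas phase. The second has a barrier of 13.5 kcal/mol above the separated molecules, in electronic energy at M06-2X/def2-TZVP//B3LYP-D3(BJ)/def2-SVP in the gas phase. The third has a barrier of 9.7 kcal/mol above the separated molecules, in electronic energy at ωB97X-D/def2-SVP//B3LYP-D3(BJ)/def2-SVP in the gas phase.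

Now the far end of the path. For the geometry's own level I write down a reaction energy of -83.1 kcal/mol between the separate, relaxed molecules of the two sides, in electronic energy at B3LYP-D3(BJ)/def2-SVP in the gas phase. In the same order, the first single point has a reaction energy of -84.1 kcal/mol between the separate, relaxed molecules of the two sides, in electronic energy at M06-2X/6-311+G(d,p)//B3LYP-D3(BJ)/def2-SVP in the gas phase. The second has a reaction energy of -82.0 kcal/mol between the separate, relaxed molecules of the two sides, in electronic energy at M06-2X/def2-TZVP//B3LYP-D3(BJ)/def2-SVP in the gas phase. The third has a reaction energy of -90.0 kcal/mol between the separate, relaxed molecules of the two sides, in electronic energy at ωB97X-D/def2-SVP//B3LYP-D3(BJ)/def2-SVP in the gas phase.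

Last, I set the barriers side by side, keeping that order. For the first single point, set against B3LYP-D3(BJ)/def2-SVP, M06-2X/6-311+G(d,p)//B3LYP-D3(BJ)/def2-SVP raises the barrier, counted from the separated molecules, by 5.4 kcal/mol; both barriers are in electronic energy in the gas phase. For the second, set against B3LYP-D3(BJ)/def2-SVP, M06-2X/def2-TZVP//B3LYP-D3(BJ)/def2-SVP raises the barrier, counted from the separated molecules, by 7.4 kcal/mol; both barriers are in electronic energy in the gas phase. For the third, set against B3LYP-D3(BJ)/def2-SVP, ωB97X-D/def2-SVP//B3LYP-D3(BJ)/def2-SVP raises the barrier, counted from the separated molecules, by 3.6 kcal/mol; both barriers are in electronic energy in the gas phase.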